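Reacting atoms in `N#C[C:2]1=[C:11](C#N)[C@@:9]2(c3ccco3)[CH:4]=[CH:3][C@@H:10]1[CH2:8][CH2:1]2>>N#C[c:2]1[c:11](C#N)[c:9](-c2ccco2)[cH:4][cH:3][cH:10]1.[CH2:8]=[CH2:1]`, as drawn: C9 carries a furan ring, attached through the carbon next to the furan oxygen, and has no hydrogen; C10 carries one hydrogen; C1 and C8 are methylene carbons bonded to each other. Next door, C11 bears a cyano group and is bonded to C9, and C2 bears a cyano group and is bonded to C10.

The step drawn here, read from left to right, is a retro-Diels-Alder loss of an alkene from a bicyclooctadiene to an arene.

Left side: one molecule, with C9 and C10 as bridgeheads and three bridges between them: the C11-C2 double bond, the C3-C4 double bond and the saturated C8-C1 link. Right side: two molecules. One is the substituted benzene, with ring atoms C9, C11, C2, C10, C3 and C4; the other is ethene, made of C1 and C8.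

Gone on the product side: C9-C1 breaks and C10-C8 breaks. Every bond on the product side joins atoms already bonded on the left, and C8-C1 rises to a double bond. In the ring, C9-C11, C9-C4, C2-C10 and C10-C3 gain double-bond character. C11-C2 and C3-C4 are double bonds on the left and benzene ring bonds on the right. C9 and C10 each have four neighbours on the left and three on the right. Both are drawn as stereocentres on the left; the right side has none.

Each reaction energy is taken between the separate, relaxed molecules of the two sides; one set of geometries, optimised at B3LYP-D3(BJ)/def2-SVP, serves both levels; all energies are electronic energies in the gas phase.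

This step's reaction energy is -11.4 kcal/mol at B3LYP/def2-SVP and -3.1 kcal/mol at B3LYP-D3(BJ)/def2-SVP; that is a shift of +8.3 kcal/mol.

For this class (149 counted steps), the median shift is +8.0 kcal/mol and eight of ten fall between +7.2 kcal/mol and +9.4 kcal/mol; among those counted, this step lies inside that span.

For a further step in this class, the class's rule gives its reaction energy at B3LYP-D3(BJ)/def2-SVP as the one at B3LYP/def2-SVP plus 8.0 kcal/mol, usually to within 1.4 kcal/mol, that span's farthest reach from its median; such a margin covers the move from one level to the other and says nothing of the error left at the second.

On this step: -11.4 kcal/mol plus 8.0 kcal/mol gives -3.4 kcal/mol, against -3.1 kcal/mol at B3LYP-D3(BJ)/def2-SVP; the difference, 0.3 kcal/mol, is inside the margin.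

How often such an estimate holds was counted on some computed cases of the class; for further cases it may hold less often.

B3LYP-D3(BJ)/def2-SVP puts this step's reaction energy too low: on the same geometries ωB97M-V/def2-TZVP gives +2.8 kcal/mol. Whether the step is uphill or downhill therefore depends on the level.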